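`COc1ccccc1C[C:3]#[CH:2].C[S:8][OH:5]`

Note to self, for when I come back to this one. C2 is the terminal alkyne carbon and carries its own hydrogen. Its neighbour C3 carries a methylene group, and that methylene leads to a benzene ring with a methoxy group on the adjacent ring carbon. In the other molecule, S8 carries a methyl group and O5, and O5 carries H5. The step as drawn: `COc1ccccc1C[C:3]#[CH:2].C[S:8][OH:5]>>COc1ccccc1C/[CH:3]=[CH:2]/[S@@:8](C)=[O:5]`. Reading across the arrow, C2-S8 forms, C3-H5 forms and O5-H5 breaks. C3-C2 is drawn triple on the left and double on the right, S8-O5 goes from single to double, and S8 keeps both its methyl group and O5.

As drawn, from left to right, this step is a syn addition of a sulfenic acid to an alkyne over five centres, giving the vinyl sulfoxide.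

The saddle point and the minima on both sides were optimised at B3LYP-D3(BJ)/def2-SVP, and every other level here is a single point on those geometries. How high is the barrier at the geometry's own level? What does each other level give for this one saddle point? And how far does each of those values lie from the first? Here the level is B3LYP-D3(BJ)/def2-SVP in the gas phase, energies are told in electronic energy and a barrier is measured from the separated molecules, save where something else is named.

The calculation starts this series with an 8.1 kcal/mol barrier above the separated molecules, in electronic energy at B3LYP-D3(BJ)/def2-SVP in the gas phase. The first single point gives a 15.0 kcal/mol barrier above the separated molecules, in electronic energy at B3LYP/6-31G(d)//B3LYP-D3(BJ)/def2-SVP in the gas phase. Its neighbour in name, with the dispersion term attached, gives an 8.5 kcal/mol barrier above the separated molecules, in electronic energy at B3LYP-D3(BJ)/6-31G(d)//B3LYP-D3(BJ)/def2-SVP in the gas phase. Turning to another functional, the next single point comes out as a 13.1 kcal/mol barrier above the separated molecules, in electronic energy at ωB97X-D/def2-SVP//B3LYP-D3(BJ)/def2-SVP in the gas phase. The same functional on the other basis set gives a 14.6 kcal/mol barrier above the separated molecules, in electronic energy at ωB97X-D/def2-TZVP//B3LYP-D3(BJ)/def2-SVP in the gas phase. The series closes with a 14.5 kcal/mol barrier above the separated molecules, in electronic energy at ωB97M-V/def2-TZVP//B3LYP-D3(BJ)/def2-SVP in the gas phase.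

What about the whole step, from the two separate molecules to the vinyl sulfoxide? Taking the levels in the same sequence, the calculation opens with a reaction energy that comes to -27.7 kcal/mol between the separate, relaxed molecules of the two sides, in electronic energy at B3LYP-D3(BJ)/def2-SVP in the gas phase. Next stands a reaction energy that comes to -26.1 kcal/mol between the separate, relaxed molecules of the two sides, in electronic energy at B3LYP/6-31G(d)//B3LYP-D3(BJ)/def2-SVP in the gas phase. Then comes a reaction energy that comes to -33.0 kcal/mol between the separate, relaxed molecules of the two sides, in electronic energy at B3LYP-D3(BJ)/6-31G(d)//B3LYP-D3(BJ)/def2-SVP in the gas phase. The following entry is a reaction energy that comes to -26.9 kcal/mol between the separate, relaxed molecules of the two sides, in electronic energy at ωB97X-D/def2-SVP//B3LYP-D3(BJ)/def2-SVP in the gas phase. After that stands a reaction energy that comes to -34.4 kcal/mol between the separate, relaxed molecules of the two sides, in electronic energy at ωB97X-D/def2-TZVP//B3LYP-D3(BJ)/def2-SVP in the gas phase. The closing value is a reaction energy that comes to -32.7 kcal/mol between the separate, relaxed molecules of the two sides, in electronic energy at ωB97M-V/def2-TZVP//B3LYP-D3(BJ)/def2-SVP in the gas phase.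

Back to the barrier, now with each single point set against the geometry's own level. In electronic energy in the gas phase, the change from B3LYP-D3(BJ)/def2-SVP to B3LYP/6-31G(d)//B3LYP-D3(BJ)/def2-SVP raises the barrier, counted from the separated molecules, by 6.9 kcal/mol. For the neighbouring level, in electronic energy in the gas phase, the change from B3LYP-D3(BJ)/def2-SVP to B3LYP-D3(BJ)/6-31G(d)//B3LYP-D3(BJ)/def2-SVP moves the barrier, counted from the separated molecules, by 0.4 kcal/mol: the two values count as about the same. Then the other functionals. In electronic energy in the gas phase, the change from B3LYP-D3(BJ)/def2-SVP to ωB97X-D/def2-SVP//B3LYP-D3(BJ)/def2-SVP raises the barrier, counted from the separated molecules, by 5.0 kcal/mol. In electronic energy in the gas phase, the change from B3LYP-D3(BJ)/def2-SVP to ωB97X-D/def2-TZVP//B3LYP-D3(BJ)/def2-SVP raises the barrier, counted from the separated molecules, by 6.5 kcal/mol. And for the closing level, in electronic energy in the gas phase, the change from B3LYP-D3(BJ)/def2-SVP to ωB97M-V/def2-TZVP//B3LYP-D3(BJ)/def2-SVP raises the barrier, counted from the separated molecules, by 6.4 kcal/mol.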